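Notes to self, on this one: `c1cc(-c2c(c3c(s2)[n:7]cc(Cl)c3)C2=NCCN2)ccc1.C(=C)[CH2:5][Br:9]>>N1=C(NCC1)c1c2cc(c[n+:7](c2sc1-c1ccccc1)[CH2:5]C=C)Cl.[Br-:9]`.

The forecaster thought that the lone pair on N7 would attack C5 from the back and push out bromide. It reasoned that two neutral molecules would become a charge-separated pair. The forecaster concluded that the transition state should be late and strongly polar. The forecaster expected C5-Br9 to be strongly stretched there and N7-C5 to be fairly advanced.

For the height of the barrier, the forecaster weighed several effects. The vinyl group next to C5 should help by stabilising a trigonal arrangement at that carbon, and bromide should be a good leaving group. The chlorine on the ring should pull electron density away and make N7 less nucleophilic. The forecaster thought the sulfur beside N7 would cost something as well. The large ring system should spread the growing positive charge, and the forecaster judged that this would matter greatly. Dipole attraction between the approaching molecules should offset part of the cost.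

Now the drawing itself. N7 is the nitrogen of the six-membered ring that bears the chlorine, and C5 is the methylene carbon holding Br9. The N7-C5 bond forms, C5-Br9 breaks, and the product is a cation with N7 formally positive, beside a bromide anion.

The drawing shows a substitution of halide by the ring nitrogen of a pyridine-type heteroarene.

The source of both geometries and energies is OrbMol v2, a neural network potential.

The measure is gas-phase electronic energy, from the isolated molecules, where nothing else is named.

For this pair the computation returns a barrier of 29.9 kcal/mol. The blind guess of 19.0 kcal/mol for the barrier proved 10.9 kcal/mol too low. The path was followed from one starting conformer.

Next, the geometry of the saddle point. The charges and the Wiberg bond orders are those of GFN2-xTB. The three atoms at the centre of the change form an angle N7-C5-Br9 of 169° in the transition structure. The two changing bonds appear as C5-Br9 with a bond order of 0.42 at the saddle point and N7-C5 with a bond order of 0.39.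

Take the breaking bond: the allyl bromide has C5-Br9 of length 1.96 Å at the start of the path, and the computed saddle point has C5-Br9 of length 2.58 Å at the transition state. The forecast of 2.50 Å for C5-Br9 proved 0.08 Å too short.

Now the forming bond. In the product, the ring nitrogen carries the allyl group with N7-C5 of length 1.47 Å at the end of the path. The saddle point shows N7-C5 of length 1.90 Å at the saddle point. The guess of 2.05 Å for N7-C5 proved 0.15 Å too long. The potential was trained to match ωB97M-V with def2-TZVPD.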